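Faced with `CCS[C@@:2](C)([N@@H+:9](CC(=O)NCCC1CCN(Cc2ccccc2)CC1)[C@@H]1CCc2ccccc21)[O-:8].c1cc[c:10]([nH:6]c1)=[O:5]>>C1CC(CCNC(C[N:9]([C@@:2](SCC)(C)[OH:8])[C@@H]2CCc3ccccc23)=O)CCN1Cc1ccccc1.[c:10]1([n:6]cccc1)[OH:5]`, the forecaster thought of the pyridone as a bridge between two charged sites on the substrate. The change drawn is a proton relay via 2-pyridone that turns a zwitterionic tetrahedral adduct into the neutral form. In the substrate C2 carries O8, with a formal negative charge, and N9, with a formal positive charge and the hydrogen H9. In the pyridone H6 is bonded to N6, and O5 is the carbonyl oxygen on C10. As drawn, O8-H6 and H9-O5 form, while N9-H9 and N6-H6 break.

The forecaster reasoned that separated charges on atoms bonded to the same carbon should be very costly in the gas phase. The forecaster judged the barrier from two points: the minimum of the charged adduct should be shallow, and the ring of weak contacts to the pyridone should be pre-organised. The forecaster judged O8 an extremely strong base and the pyridone's N6-H6 bond fairly acidic. It reasoned that H6 should need little further push to move. The forecaster expected N6-H6 to be clearly lengthened at the transition state. H9 was thought to be less strongly driven because the carbonyl of the pyridone should be only a modest base. The forecaster reasoned that O5 should gain basicity once N6 lost its proton. The forecaster expected H9 to remain mostly on N9 at the saddle point and the H9-O5 contact to be only forming.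

The structures and energies rest on OrbMol v2, a neural network potential. Barriers start from the path's first minimum, in gas-phase electronic energy; in that minimum the molecules lie together as one complex. The step as drawn has a -5.7 kcal/mol reaction energy from start to end of the path, with the products still together as one complex. The same step has a barrier that comes to 3.7 kcal/mol. The blind guess of 3.0 kcal/mol for the barrier was 0.7 kcal/mol too low. Just one starting conformer and arrangement of the partners was followed.

In the reactant the computed structure shows N6-H6 at 1.05 Å at the path's start and N9-H9 at 1.04 Å at the path's reactant end. The product has O8-H6 measuring 0.99 Å at the product end and H9-O5 at 0.99 Å at the path's product end. Bond orders are of Wiberg's kind, by GFN2-xTB. The computation shows O8-H6 with a bond order of 0.52 at the saddle and N6-H6 with a bond order of 0.34. The same structure carries N9-H9 with a bond order of 0.74 and H9-O5 with a bond order of 0.13. Around C2 and C10 the saddle point holds C2-O8 with a bond order of 1.16, N9-C2 with a bond order of 0.82 and O5-C10 with a bond order of 1.42.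

Turning to distances, the saddle point has O8-H6 measuring 1.14 Å at the transition state and N9-H9 at 1.08 Å in the transition structure. On the ring nitrogen of the pyridone the computed geometry shows N6-H6 at 1.37 Å in the transition structure. The guess of 1.25 Å for N6-H6 turned out 0.12 Å too short. The carbonyl oxygen of the pyridone comes in with an H9-O5 length of 1.59 Å at the saddle point. The forecast of 1.45 Å for H9-O5 proved 0.14 Å too short. The potential was fitted to ωB97M-V in def2-TZVPD. A fit to DFT on related steps lowered the energy of the saddle point by three tenths of a kcal/mol. Electronic energies contain no zero-point energy, while a hydrogen moves in this step.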